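One bond has to be made in `FC(F)(F)Oc1c[n:8][c:6]([N:3]=[N+:7]=[N-:1])cn1>>FC(F)(F)Oc1c[n:8]2[n:1][n:7][n:3][c:6]2cn1`: N8-N1 forms, joining the ring nitrogen N8 to the terminal azide nitrogen N1. No bond is drawn as breaking. C6-N3, the link between the ring carbon and the azide, rises to a double bond. In the product N1 is bonded to N8 and N7, and N3 is bonded to N7 and C6. The drawn product therefore carries a new five-membered ring, fused to the six-membered ring of the reactant, and the trifluoromethoxy group is untouched. As drawn, from left to right, this step is an azide-tetrazole ring closure.

How high is the saddle point between the two ends of this step? What becomes of that number when the kind of energy changes? From which minimum does the count begin, and where does the step lead?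

What follows is electronic energy at ωB97M-V/def2-TZVP on geometries from B3LYP-D3(BJ)/def2-SVP in the gas phase wherever nothing else is named, with each barrier counted from the reactant at its lowest located minimum. The calculation places the saddle point at a barrier of 22.9 kcal/mol in electronic energy above the reactant at its lowest located minimum at ωB97M-V/def2-TZVP//B3LYP-D3(BJ)/def2-SVP in the gas phase.

The first term to include is the zero-point energy, and with it the step has a barrier of 22.3 kcal/mol in electronic energy with zero-point energy above the reactant at its lowest located minimum at ωB97M-V/def2-TZVP//B3LYP-D3(BJ)/def2-SVP in the gas phase. Enthalpy is the next kind of energy on the way, and here the step shows a barrier of 21.7 kcal/mol in enthalpy above the reactant at its lowest located minimum at ωB97M-V/def2-TZVP//B3LYP-D3(BJ)/def2-SVP in the gas phase. Seen as a shift, going from electronic energy to enthalpy at B3LYP-D3(BJ)/def2-SVP in the gas phase lowers the barrier, counted from the reactant at its lowest located minimum, by 1.2 kcal/mol.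

The free energy of activation is the difference in Gibbs free energy between the transition state and the reactant, the quantity that enters the rate constant in transition-state theory. With harmonic vibrations, the step comes out with a barrier of 23.1 kcal/mol in free energy (harmonic, 1 atm) above the reactant at its lowest located minimum at ωB97M-V/def2-TZVP//B3LYP-D3(BJ)/def2-SVP in the gas phase. A change of standard state brings a barrier of 23.1 kcal/mol in free energy (harmonic, 1 M) above the reactant at its lowest located minimum at ωB97M-V/def2-TZVP//B3LYP-D3(BJ)/def2-SVP in the gas phase. Once the low modes are treated separately, the step has a barrier of 22.9 kcal/mol in free energy (low modes after Grimme, 1 atm) above the reactant at its lowest located minimum at ωB97M-V/def2-TZVP//B3LYP-D3(BJ)/def2-SVP in the gas phase. The other standard state, with the same treatment, yields a barrier of 22.9 kcal/mol in free energy (low modes after Grimme, 1 M) above the reactant at its lowest located minimum at ωB97M-V/def2-TZVP//B3LYP-D3(BJ)/def2-SVP in the gas phase. For this treatment, going from electronic energy to free energy (low modes after Grimme, 1 atm) at B3LYP-D3(BJ)/def2-SVP in the gas phase moves the barrier, counted from the reactant at its lowest located minimum, by 0.0 kcal/mol, which counts as about the same.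

The zero of the count is the remaining choice. The reactant is one molecule, so no pair of partners enters the question. The path has a starting point of its own, and the step then has a barrier of 22.9 kcal/mol in electronic energy above the minimum at the reactant end of the path at ωB97M-V/def2-TZVP//B3LYP-D3(BJ)/def2-SVP in the gas phase.

Where, then, does the step lead? The calculation gives a 0.2 kcal/mol reaction energy in electronic energy between the minima at the two ends of the path at ωB97M-V/def2-TZVP//B3LYP-D3(BJ)/def2-SVP in the gas phase. The step shows a 6.0 kcal/mol reaction energy in electronic energy between the minima at the two ends of the path at B3LYP-D3(BJ)/def2-SVP in the gas phase.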